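What does it take to get from the left side to the right side of `CC[CH2:7][C:8]1([S@@:2](C)=[O:6])CCC1>>CC[CH:7]=[C:8]1CCC1.C[S:2][OH:6]`?

Good question, and we can take it slowly, beginning at the reactant end of the path with `CC[CH2:7][C:8]1([S@@:2](C)=[O:6])CCC1`. Read the structure atom by atom. The drawn molecule holds a four-membered carbon ring. One ring carbon, C8, carries the sulfur S2 and is also bonded to C7 of the side chain. S2 bears a methyl group and the oxygen O6. C7 bears an ethyl group, and one of its hydrogens is H7. So the atoms H7, C7, C8, S2 and O6 form a chain in the drawing, with H7 at one tip and O6 at the other.

Now the right side. In `CC[CH:7]=[C:8]1CCC1`, C7 and C8 are joined by a double bond, with the ring still in place. The second product, `C[S:2][OH:6]`, holds S2 with its methyl group, bonded to O6, and O6 now carries the former H7.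

Comparing the two sides, we can list the changes. H7-O6 forms. H7-C7 breaks. C8-S2 breaks. C7-C8 rises to a double bond, and S2-O6 drops to a single bond. As drawn, from left to right, this step is a sulfoxide syn elimination.

Two conventions come before we walk along the path. For the bonds, the charges are IAO charges and the bond orders are of Wiberg's kind, in the IAO basis. For the energies, what follows is electronic energy at B3LYP-D3(BJ)/def2-SVP in the gas phase, with each barrier counted from the minimum at the reactant end of the path, wherever nothing else is named.

The path has a single stage. Where does the transition state lie? The transition state is reached at 61% of the stretch of the path in which the bonds change. And how far have the bonds changed at that point? The three forming and breaking bonds have made 51% of their change in bond order at the transition state, on average: by that measure (under 40% early, over 60% late) it is central; where it lies on the way, in per cent of the stretch, is another measure.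

Now look at the atoms H7 and S2 and the bonds they hold: once 61% of the stretch of the path in which the bonds change lies behind, the electronic energy at B3LYP-D3(BJ)/def2-SVP in the gas phase has come to 24.1 kcal/mol above the minimum at the reactant end of the path; H7-O6 measures 1.32 Å (bond order 0.38), H7-C7 measures 1.30 Å (0.50), C8-S2 measures 2.53 Å (0.34).

How high is the barrier of this step? The calculation finds a barrier of 24.1 kcal/mol at B3LYP-D3(BJ)/def2-SVP in the gas phase, in electronic energy, above the minimum at the reactant end of the path. Beside it stands a barrier of 36.6 kcal/mol at ωB97M-V/def2-TZVP//B3LYP-D3(BJ)/def2-SVP in the gas phase, in electronic energy, above the minimum at the reactant end of the path.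

Now go on along the path and keep your eye on H7-O6, H7-C7 and C8-S2: once 98% of the stretch of the path in which the bonds change lies behind, the electronic energy at B3LYP-D3(BJ)/def2-SVP in the gas phase has come to 9.4 kcal/mol above the minimum at the reactant end of the path; H7-O6 measures 0.99 Å (bond order 0.78), H7-C7 measures 1.86 Å (0.08), C8-S2 measures 2.83 Å (0.06).

The path goes on beyond the point at 98% of that stretch: the energy there is still 8.1 kcal/mol above the minimum at the product end of the path. The calculation gives a 1.3 kcal/mol reaction energy at B3LYP-D3(BJ)/def2-SVP in the gas phase, in electronic energy, between the minima at the two ends of the path. The def2-SVP basis is too small for the bonds of oxidised sulfur. With the geometries unchanged, a better level, ωB97M-V/def2-TZVP, gives this step a reaction energy of +11.7 kcal/mol.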